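One molecule, `C[N-:6][N+:3]#[C:1]C(F)(F)F`, has a chain of three reacting atoms: C1, N3 and N6. C1 bears a trifluoromethyl group and N6 a methyl group, and the drawing puts a formal plus charge on N3 and a formal minus charge on N6. The other molecule, `[CH2:5]=[C:4](C)OC`, has a double bond between C4 and C5. C4 carries a methoxy group and a methyl group, and C5 is a methylene end.

Each end of the chain can join each end of the double bond, and that opens two paths. On the path named substituted carbon at nitrogen, C1-C5 and N6-C4 form, giving `CO[C@@:4]1(C)[CH2:5][C:1](C(F)(F)F)=[N:3][N:6]1C`. On the path named substituted carbon at carbon, C1-C4 and N6-C5 form, giving `CO[C@:4]1(C)[CH2:5][N:6](C)[N:3]=[C:1]1C(F)(F)F`. Each drawn product holds a ring of five atoms with a double bond between C1 and N3. The reacting atoms form a ring of five atoms at the transition state on both paths.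

Which pairing should the structures favour? The forecaster reasoned that the methoxy group on C4 would push electron density onto C5. It reasoned that the highest occupied orbital of the double bond would have its largest lobe on C5. The forecaster thought that the trifluoromethyl group would lower the empty orbital of the other molecule, and that this orbital would sit most heavily on C1. Large lobe on large lobe should join C1 to C5. The forecaster argued that N6 with its small methyl group would be the easier partner for the fully substituted C4. The forecaster expected that the substituted carbon at nitrogen path would have the lower barrier. It guessed a figure for the gap between the two barriers as well.

Now the energies. Unless something else is named, an energy here is an electronic energy at ωB97M-V/def2-TZVP on geometries from B3LYP-D3(BJ)/def2-SVP in the gas phase, and a barrier is counted from the separated molecules. Regarding the ordering of the two barriers, the blind forecast that the substituted carbon at nitrogen path would have the lower barrier holds: the barrier in electronic energy above the separated molecules at ωB97M-V/def2-TZVP//B3LYP-D3(BJ)/def2-SVP in the gas phase on the substituted carbon at carbon path, 12.7 kcal/mol, is higher than that on the substituted carbon at nitrogen path, 5.7 kcal/mol. As for the size of the gap, the blind forecast of 4.0 kcal/mol for the gap by which the substituted carbon at nitrogen path would lie below the other, both barriers taken in electronic energy above the separated molecules at ωB97M-V/def2-TZVP//B3LYP-D3(BJ)/def2-SVP in the gas phase, came out 3.0 kcal/mol too small.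

The calculation finds that the barrier in electronic energy above the separated molecules at ωB97M-V/def2-TZVP//B3LYP-D3(BJ)/def2-SVP in the gas phase of the substituted carbon at carbon path lies 7.0 kcal/mol above that of the substituted carbon at nitrogen path, and the substituted carbon at nitrogen path is favoured over the substituted carbon at carbon path, of the paths computed. The products differ too. The reaction energy in electronic energy between the separate, relaxed molecules of the two sides at ωB97M-V/def2-TZVP//B3LYP-D3(BJ)/def2-SVP in the gas phase on the substituted carbon at nitrogen path, -74.5 kcal/mol, is lower than that on the substituted carbon at carbon path, -67.8 kcal/mol. The same two transition states also have a second pair of energies. The barrier in electronic energy above the separated molecules at B3LYP-D3(BJ)/def2-SVP in the gas phase on the substituted carbon at carbon path, 7.1 kcal/mol, is higher than that on the substituted carbon at nitrogen path, -0.1 kcal/mol.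

What do the transition states look like? Charges are IAO charges and bond orders are Wiberg bond orders in the IAO basis, at B3LYP-D3(BJ)/def2-SVP. The transition state is early in both paths. The two new bonds come next. C1-C5 has covered 26% of the way to its product bond order at the transition state of the substituted carbon at nitrogen path, and N6-C4 has covered 8% of the way to its product bond order. C1-C5 is further along than N6-C4 at the transition state of the substituted carbon at nitrogen path. The other path has its own pair. C1-C4 has covered 26% of the way to its product bond order at the transition state of the substituted carbon at carbon path, and N6-C5 has covered 25% of the way to its product bond order. At the transition state of the substituted carbon at carbon path, C1-C4 and N6-C5 are about equally far along.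

How is the charge spread over the reacting atoms? The carbons of the double bond show 0.27 e on C4 at the transition state of the substituted carbon at nitrogen path and -0.40 e on C5. On the other path they show 0.22 e on C4 at the transition state of the substituted carbon at carbon path and -0.36 e on C5. The charge on C1 at the transition state of the substituted carbon at nitrogen path, -0.09 e, and that at the transition state of the substituted carbon at carbon path, -0.10 e, are about the same. The charge on N6 at the transition state of the substituted carbon at carbon path, -0.16 e, is more positive than that at the transition state of the substituted carbon at nitrogen path, -0.23 e.

Does the charge on N6 at the transition state go along with the barrier here?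

In this pair the lower barrier in electronic energy above the separated molecules at ωB97M-V/def2-TZVP//B3LYP-D3(BJ)/def2-SVP in the gas phase goes with the more negative charge on N6 at the transition state.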